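Look at the drawing before any number: `CC[c:4]1o[cH:8][cH:6][cH:9]1.c1coc(C[CH:1]=[O:5])c1>>CC[C@@:4]12O[C@@H:8]([CH:6]=[CH:9]1)[O:5][C@H:1]2Cc1ccco1`. On the left stands `CC[c:4]1[cH:9][cH:6][cH:8]o1`, whose ring carbon C4 carries an ethyl group, beside the aldehyde `[O:5]=[CH:1]Cc1ccco1`. Swap that ethyl group for a methoxy group and you have `CO[c:4]1[cH:9][cH:6][cH:8]o1`, with the same aldehyde as partner. Where does the change sit? On C4 itself, an atom that gains a bond. Two bonds form, C4-C1 and C8-O5. C1-O5 drops to a single bond, C9-C6 rises to a double bond, and C4-C9 and C6-C8 each drop to a single bond. At the transition state the reacting atoms form a ring of six atoms, and the path is endo in both members.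

What would you expect from the structures alone? The forecaster reasoned that raising the ring's filled orbital toward the carbonyl's empty one should bring the barrier down. An ethyl group would do this only weakly, and a methoxy group should do it strongly through its oxygen lone pair. The forecaster concluded that the methoxy member would have the lower barrier and expected a clear gap between the two.

The setting, unless another is named: electronic energy, ωB97M-V/def2-TZVP//B3LYP-D3(BJ)/def2-SVP, the gas phase, with a barrier measured from the separated molecules. On the direction of the effect, the blind forecast that the methoxy member would have the lower barrier does not hold: the barrier in electronic energy above the separated molecules at ωB97M-V/def2-TZVP//B3LYP-D3(BJ)/def2-SVP in the gas phase for the methoxy member, 22.7 kcal/mol, is higher than that for the ethyl member, 20.8 kcal/mol. The blind forecast of 3.0 kcal/mol for the gap by which the methoxy member would lie below the other, both barriers taken in electronic energy above the separated molecules at ωB97M-V/def2-TZVP//B3LYP-D3(BJ)/def2-SVP in the gas phase, came out 4.9 kcal/mol too large. Side by side, the barrier in electronic energy above the separated molecules at ωB97M-V/def2-TZVP//B3LYP-D3(BJ)/def2-SVP in the gas phase of the methoxy member lies 1.9 kcal/mol above that of the ethyl member.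

What do the two transition states look like? By bond order is meant the Wiberg bond order in the IAO basis, at B3LYP-D3(BJ)/def2-SVP. Begin with C4-C1, the bond at the carbon that carries the group. The ethyl member shows a C4-C1 distance of 1.89 Å at the transition state of the ethyl member, and the methoxy member has a C4-C1 distance of 1.92 Å at the transition state of the methoxy member. Then turn to C8-O5, which joins the ring carbon C8 to the aldehyde oxygen. The two members are about the same in the C8-O5 distance, the mean share of their change in bond order that the two forming bonds have made and the synchronicity, all at the transition state. And inside each member, how do the two forming bonds stand against each other? At the transition state of the ethyl member, C8-O5 is less advanced than C4-C1, and C4-C1 is further along than C8-O5 at the transition state of the methoxy member. The transition state is central in both members.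

Where does the step end? You reach `CC[C@@]12C=C[C@@H](O[C@H]1Cc1ccco1)O2` from the ethyl member and `CO[C@]12C=C[C@H](O[C@@H]1Cc1ccco1)O2` from the methoxy member. The reaction energy in electronic energy between the separate, relaxed molecules of the two sides at ωB97M-V/def2-TZVP//B3LYP-D3(BJ)/def2-SVP in the gas phase for the ethyl member, -1.8 kcal/mol, is higher than that for the methoxy member, -3.5 kcal/mol.

Finally, take the barriers at the level of the geometries themselves: the barrier in electronic energy above the separated molecules at B3LYP-D3(BJ)/def2-SVP in the gas phase for the ethyl member, 19.9 kcal/mol, and that for the methoxy member, 20.6 kcal/mol, are about the same.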